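Read the drawing `O=[N+]([O-])c1ccc([C:4]2([C:5](=[O:7])[N-:8][Cl:9])CCC2)cc1>>O=[N+]([O-])c1ccc([C:4]2([N:8]=[C:5]=[O:7])CCC2)cc1.[Cl-:9]` and start with the bonds: you need C4-N8 to form, and both C4-C5 and N8-Cl9 to break. The step drawn here, read from left to right, is a Hofmann rearrangement of an N-haloamide anion to an isocyanate and a halide ion.

Now look at what stands around those atoms. The reactant holds a four-membered carbon ring. C4 is a member of it, and C4 also bears a benzene ring with a nitro group and the carbonyl carbon C5, which is double-bonded to O7. N8 is bonded to C5, carries the formal negative charge and holds Cl9. On the product side C5-N8 rises to a double bond, and Cl9 stands alone as a chloride ion.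

So what is open? Does the path pass through an intermediate, or does it cross a single saddle point? The path runs in one stage.

Now the geometry. You begin from a C4-C5 distance of 1.56 Å at the reactant end of the path and an N8-Cl9 distance of 1.81 Å. The transition state, with a single imaginary frequency of 436i cm-1, has C4-N8 at 2.19 Å and C4-C5 at 1.80 Å and N8-Cl9 at 2.38 Å at the transition state.

Which bond has moved furthest by then? Bond orders are Wiberg bond orders in the IAO basis and charges are IAO charges, at B3LYP-D3(BJ)/ma-def2-SVP (with p functions on hydrogen). On that scale, N8-Cl9 has made 62% of its change in bond order at the transition state, and C4-C5 has made 42% of its change in bond order. And the new bond? C4-N8 has made 21% of its change in bond order. Along the path C4-N8 lags behind N8-Cl9, and along the path C4-C5 changes before C4-N8. This is a central transition state.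

Where is the negative charge heading? Compare -0.14 e on Cl9 at the reactant end of the path with -0.67 e on Cl9 at the transition state. Beside that, set -0.53 e on N8 at the reactant end of the path and -0.35 e on N8 at the transition state.

How high is this saddle point? Unless something else is named, an energy here is an electronic energy at ωB97M-V/def2-TZVP on geometries from B3LYP-D3(BJ)/ma-def2-SVP (with p functions on hydrogen) in a conductor-like polarizable continuum model of water and a barrier is counted from the minimum at the reactant end of the path; the geometries were optimised in that medium too. The climb comes out as a barrier of 22.3 kcal/mol at ωB97M-V/def2-TZVP//B3LYP-D3(BJ)/ma-def2-SVP (with p functions on hydrogen) in a conductor-like polarizable continuum model of water, in electronic energy, above the minimum at the reactant end of the path.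

And where does the step end? The path closes with a reaction energy of -37.8 kcal/mol at ωB97M-V/def2-TZVP//B3LYP-D3(BJ)/ma-def2-SVP (with p functions on hydrogen) in a conductor-like polarizable continuum model of water, in electronic energy, between the minima at the two ends of the path.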